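Question: how high is the barrier of the rearrangement `CO[C:7]([O:3][C@@H:9](C1CC1)[CH:2]=[CH2:4])=[CH2:5]>>CO[C:7](=[O:3])[CH2:5][CH2:4]/[CH:2]=[CH:9]\C1CC1`, and which numbers may all be quoted under that name?

Read the structures as drawn. C7 carries a methoxy group, the terminal methylene C5 and the oxygen O3. O3 is bonded to C9, which bears a cyclopropyl ring and the vinyl group made of C2 and C4. In the step C5-C4 forms and O3-C9 breaks. C7-O3 rises to a double bond, C9-C2 rises to a double bond, C5-C7 drops to a single bond and C2-C4 drops to a single bond. The product `COC(=O)CC/C=C\C1CC1` is a methyl ester with an alkene next to the cyclopropyl ring. At the saddle point the reacting atoms form a ring of six atoms, in a boat shape.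

The forecaster reasoned that a boat should cost more than a chair. It reasoned that the methoxy group on C7 would push electrons into the double bond and so ease the climb. The cyclopropyl group was expected to help the carbon-oxygen bond to open, but the forecaster thought that it would also get in the way in the boat. For the reaction energy the forecaster argued that the new ester carbonyl should outweigh everything else, and it expected the cis alkene to take a little of that back.

Before any energy, the convention: the level is ωB97M-V/def2-TZVP//B3LYP-D3(BJ)/def2-SVP in the gas phase and the energies are given in electronic energy, unless something else is named; a barrier is counted from the reactant at its lowest located minimum. For this saddle point the calculation finds a barrier of 27.1 kcal/mol in electronic energy above the reactant at its lowest located minimum at ωB97M-V/def2-TZVP//B3LYP-D3(BJ)/def2-SVP in the gas phase. The blind forecast of 29.0 kcal/mol for the barrier in electronic energy above the reactant at its lowest located minimum at ωB97M-V/def2-TZVP//B3LYP-D3(BJ)/def2-SVP in the gas phase was 1.9 kcal/mol too high, which counts as a hit. On the energy of the whole step: the blind forecast of -25.0 kcal/mol for the reaction energy in electronic energy between the separate, relaxed molecules of the two sides at ωB97M-V/def2-TZVP//B3LYP-D3(BJ)/def2-SVP in the gas phase was 11.5 kcal/mol too high.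

Now the kind of energy, one correction at a time. Zero-point energy comes next: going from electronic energy to electronic energy with zero-point energy at B3LYP-D3(BJ)/def2-SVP in the gas phase lowers the barrier, counted from the reactant at its lowest located minimum, by 1.5 kcal/mol. With the thermal terms, going from electronic energy to enthalpy at B3LYP-D3(BJ)/def2-SVP in the gas phase lowers the barrier, counted from the reactant at its lowest located minimum, by 1.7 kcal/mol. The harmonic free energy leads to a barrier of 26.0 kcal/mol in free energy (harmonic, 1 atm) above the reactant at its lowest located minimum at ωB97M-V/def2-TZVP//B3LYP-D3(BJ)/def2-SVP in the gas phase. In the treatment of low modes after Grimme the entropy of each vibration lies between that of a harmonic oscillator and that of a free rotor, closer to the rotor the softer the vibration, while zero-point energy and enthalpy stay harmonic. Treated in this way, the step has a barrier of 25.8 kcal/mol in free energy (low modes after Grimme, 1 atm) above the reactant at its lowest located minimum at ωB97M-V/def2-TZVP//B3LYP-D3(BJ)/def2-SVP in the gas phase. At the other standard state the computed value is a barrier of 25.8 kcal/mol in free energy (low modes after Grimme, 1 M) above the reactant at its lowest located minimum at ωB97M-V/def2-TZVP//B3LYP-D3(BJ)/def2-SVP in the gas phase.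

Then the level of theory, on unchanged geometries: with the saddle point and the minima on both sides kept as optimised at B3LYP-D3(BJ)/def2-SVP, the barrier in electronic energy above the reactant at its lowest located minimum in the gas phase comes to 21.4 kcal/mol at B3LYP-D3(BJ)/def2-SVP, 19.3 kcal/mol at B3LYP-D3(BJ)/def2-TZVP, 22.9 kcal/mol at PBE0-D3(BJ)/def2-TZVP, 26.3 kcal/mol at ωB97X-D/def2-TZVP and 27.1 kcal/mol at ωB97M-V/def2-TZVP. Against the geometry's own level, in electronic energy in the gas phase, the change from B3LYP-D3(BJ)/def2-SVP to B3LYP-D3(BJ)/def2-TZVP//B3LYP-D3(BJ)/def2-SVP lowers the barrier, counted from the reactant at its lowest located minimum, by 2.1 kcal/mol. For the next functional, in electronic energy in the gas phase, the change from B3LYP-D3(BJ)/def2-SVP to PBE0-D3(BJ)/def2-TZVP//B3LYP-D3(BJ)/def2-SVP raises the barrier, counted from the reactant at its lowest located minimum, by 1.5 kcal/mol. Finally, in electronic energy in the gas phase, the change from B3LYP-D3(BJ)/def2-SVP to ωB97X-D/def2-TZVP//B3LYP-D3(BJ)/def2-SVP raises the barrier, counted from the reactant at its lowest located minimum, by 4.8 kcal/mol.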